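`CC[CH2:5][C:3]Cl`

Question: how high is the barrier of the step drawn below at each of four levels of theory, and what does each single-point level do to the number found at the level of the geometry?

Answer. On the left, C3 carries a chlorine atom and is bonded to C5, and these are its only two substituents. C5 carries an ethyl group and two hydrogens, one of them named H5. The reaction as drawn is `CC[CH2:5][C:3]Cl>>CC/[CH:5]=[CH:3]/Cl`. On the right, C3 carries the chlorine atom and the former H5, while C5 carries the ethyl group and one hydrogen. H5 has therefore changed carbons: H5-C3 forms, H5-C5 breaks, and C5-C3 rises to a double bond. The step drawn here, read from left to right, is a 1,2-shift of hydrogen in a singlet carbene.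

What energy does it cost to carry H5 across from C5 to C3, and how does that number differ from one level to another? The level is B3LYP-D3(BJ)/def2-SVP in the gas phase, the energies are given in electronic energy and a barrier is counted from the reactant at its lowest located minimum, unless something else is named. The saddle point and the minima on both sides were optimised at B3LYP-D3(BJ)/def2-SVP, and each other level here is a single point on those geometries.

The shifts come first. One single-point level keeps the functional of the reference and changes the basis set. With B3LYP-D3(BJ)/def2-SVP as the reference, B3LYP-D3(BJ)/def2-TZVP//B3LYP-D3(BJ)/def2-SVP moves the barrier, counted from the reactant at its lowest located minimum, by no more than 0.6 kcal/mol, in electronic energy in the gas phase: the two values count as about the same. The two remaining levels share one basis set, and each has a functional of its own. Taking the first of them, with B3LYP-D3(BJ)/def2-SVP as the reference, M06-2X/6-311+G(d,p)//B3LYP-D3(BJ)/def2-SVP gives a barrier, counted from the reactant at its lowest located minimum, that is 2.5 kcal/mol lower, in electronic energy in the gas phase. The second completes the set: with B3LYP-D3(BJ)/def2-SVP as the reference, ωB97X-D/6-311+G(d,p)//B3LYP-D3(BJ)/def2-SVP gives a barrier, counted from the reactant at its lowest located minimum, that is 1.8 kcal/mol lower, in electronic energy in the gas phase.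

What, then, are the barriers themselves, in the same order? On its way from C5 to C3, H5 crosses a barrier that comes to 9.8 kcal/mol above the reactant at its lowest located minimum, in electronic energy at B3LYP-D3(BJ)/def2-SVP in the gas phase. The single point with the other basis set yields a barrier that comes to 9.2 kcal/mol above the reactant at its lowest located minimum, in electronic energy at B3LYP-D3(BJ)/def2-TZVP//B3LYP-D3(BJ)/def2-SVP in the gas phase. The next level assigns the step a barrier that comes to 7.3 kcal/mol above the reactant at its lowest located minimum, in electronic energy at M06-2X/6-311+G(d,p)//B3LYP-D3(BJ)/def2-SVP in the gas phase. The final level assigns it a barrier that comes to 8.0 kcal/mol above the reactant at its lowest located minimum, in electronic energy at ωB97X-D/6-311+G(d,p)//B3LYP-D3(BJ)/def2-SVP in the gas phase.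

One question remains: where does the product lie, with the former H5 on C3 and C5-C3 drawn double? In the same order of levels, the step has a reaction energy that comes to -60.8 kcal/mol between the reactant and the product, each at its lowest located minimum, in electronic energy at B3LYP-D3(BJ)/def2-SVP in the gas phase. Next comes a reaction energy that comes to -60.5 kcal/mol between the reactant and the product, each at its lowest located minimum, in electronic energy at B3LYP-D3(BJ)/def2-TZVP//B3LYP-D3(BJ)/def2-SVP in the gas phase. The third entry is a reaction energy that comes to -61.1 kcal/mol between the reactant and the product, each at its lowest located minimum, in electronic energy at M06-2X/6-311+G(d,p)//B3LYP-D3(BJ)/def2-SVP in the gas phase. The fourth entry is a reaction energy that comes to -60.4 kcal/mol between the reactant and the product, each at its lowest located minimum, in electronic energy at ωB97X-D/6-311+G(d,p)//B3LYP-D3(BJ)/def2-SVP in the gas phase.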